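When my diazo ester meets this triple bond, which way round does the new ring close?

Both paths start from the same two molecules, `C=C[C:6](C(=O)OC)=[N+:1]=[N-:4]` and `COCC[C:3]#[CH:8]`, and they differ in which ends meet. Read the diazo ester along its chain: C6 carries the vinyl group and the ester group, C6 is joined to N1, and N1 is joined to the terminal N4. In the other molecule, C3 carries the methoxyethyl chain and C8 carries a hydrogen, with the triple bond between these two carbons. Each path joins C6 to one of these carbons and N4 to the other.

On the substituted carbon at nitrogen path, C6-C8 and N4-C3 form. That reaction is drawn as `C=C[C:6](C(=O)OC)=[N+:1]=[N-:4].COCC[C:3]#[CH:8]>>C=C[C@:6]1(C(=O)OC)[N:1]=[N:4][C:3](CCOC)=[CH:8]1`. The chain-bearing carbon C3 ends up next to nitrogen. On the substituted carbon at carbon path the partners swap: C6-C3 and N4-C8 form, as drawn in `C=C[C:6](C(=O)OC)=[N+:1]=[N-:4].COCC[C:3]#[CH:8]>>C=C[C@@:6]1(C(=O)OC)[N:1]=[N:4][CH:8]=[C:3]1CCOC`. Here C3 ends up next to C6. In both products a ring of five atoms closes, C6-N1 drops to a single bond, and C3-C8 drops to a double bond.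

Three things stay open. How far have the new bonds come at each transition state? How high is each barrier? And what, if anything, tells the two transition states apart?

Take the bonds. Charges are IAO charges and bond orders are Wiberg bond orders in the IAO basis, at B3LYP-D3(BJ)/def2-SVP. On the substituted carbon at nitrogen path, the reacting atoms form a ring of five atoms at the transition state, and the ester carbonyl is s-trans. There, C6-C8 has made 30% of its change in bond order at the transition state of the substituted carbon at nitrogen path, and N4-C3 has made 29% of its change in bond order. The transition state of the substituted carbon at carbon path also has a ring of five reacting atoms and an s-trans ester carbonyl. Here, C6-C3 has made 27% of its change in bond order at the transition state of the substituted carbon at carbon path, and N4-C8 has made 33% of its change in bond order. The transition state is early in both paths.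

Now the heights. The setting, unless another is named: electronic energy, ωB97M-V/def2-TZVP//B3LYP-D3(BJ)/def2-SVP, the gas phase, with a barrier measured from the separated molecules. Set side by side, the barrier in electronic energy above the separated molecules at ωB97M-V/def2-TZVP//B3LYP-D3(BJ)/def2-SVP in the gas phase on the substituted carbon at nitrogen path, 21.2 kcal/mol, and that on the substituted carbon at carbon path, 21.2 kcal/mol, are about the same. Put as a gap, the barrier in electronic energy above the separated molecules at ωB97M-V/def2-TZVP//B3LYP-D3(BJ)/def2-SVP in the gas phase of the substituted carbon at carbon path and that of the substituted carbon at nitrogen path lie 0.0 kcal/mol apart, which counts as about the same. The substituted carbon at carbon path and the substituted carbon at nitrogen path lie too close to name a winner.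

What differs at the two transition states? Start with the diazo end. The charge on C6 at the transition state of the substituted carbon at nitrogen path, -0.01 e, and that at the transition state of the substituted carbon at carbon path, -0.03 e, are about the same. At the terminal nitrogen, the charge on N4 at the transition state of the substituted carbon at nitrogen path, -0.07 e, is more negative than that at the transition state of the substituted carbon at carbon path, -0.04 e.

And the two carbons of the triple bond? The substituted carbon at nitrogen path shows C8 with a charge of -0.23 e at the transition state of the substituted carbon at nitrogen path and C3 with a charge of -0.04 e. The substituted carbon at carbon path shows C8 with a charge of -0.23 e at the transition state of the substituted carbon at carbon path and C3 with a charge of -0.04 e.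

The products come next: the reaction energy in electronic energy between the separate, relaxed molecules of the two sides at ωB97M-V/def2-TZVP//B3LYP-D3(BJ)/def2-SVP in the gas phase on the substituted carbon at carbon path, -43.5 kcal/mol, is lower than that on the substituted carbon at nitrogen path, -42.3 kcal/mol.

Finally, set this beside the pair of barriers you already have: the barrier in electronic energy above the separated molecules at B3LYP-D3(BJ)/def2-SVP in the gas phase on the substituted carbon at carbon path, 14.6 kcal/mol, is lower than that on the substituted carbon at nitrogen path, 16.1 kcal/mol.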